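Two bonds have to form and two have to break in `C=C[CH:9]=C.C[C:6](=O)[NH2:1]>>C=C[C:9](=C)[C:6](C)=O.[NH3:1]`: C6-C9 forms, N1-H9 forms, C9-H9 breaks and C6-N1 breaks. A carbon-carbon bond forms, a hydrogen-nitrogen bond forms, a carbon-hydrogen bond breaks and a carbon-nitrogen bond breaks: this pattern the step shares with the other members of its class, steps that start from two molecules, all from a public data set, all recomputed alike. In the steps of one class the same bonds change and the same ones share an atom; the members have at most 10 non-hydrogen atoms. One reactant, `C=C[CH:9]=C`, is butadiene, an open chain of four carbons with two carbon-carbon double bonds. C9 is one of the two inner carbons of that chain. It carries H9, stands in a double bond to a methylene end and is joined by a single bond to a vinyl group. The other reactant, `C[C:6]([NH2:1])=O`, is acetamide. Its carbonyl carbon C6 carries a doubly bonded oxygen, a methyl group and the nitrogen N1, and N1 bears two hydrogens of its own. Neither molecule carries a formal charge as drawn. At the saddle point the reacting atoms form a ring of four atoms, running C9, C6, N1, H9. What is new in the product `C=C[C:9](=C)[C:6](C)=O` is the carbon-carbon link between the diene chain and the carbonyl carbon: C9 now bears an acetyl group in place of H9, which makes this product a ketone. The second product is ammonia, `[NH3:1]`, in which N1 now bears three hydrogens. Gas phase, electronic energies, barriers from the separated molecules; the geometries come from B3LYP-D3(BJ)/def2-SVP. At B3LYP-D3(BJ)/def2-SVP this step's barrier is 71.0 kcal/mol, at ωB97M-V/def2-TZVP 76.5 kcal/mol: a move by +5.5 kcal/mol. Of its class 130 steps are computed alike: for them that move has a median of +4.6 kcal/mol, and eight of ten lie between +3.1 kcal/mol and +6.4 kcal/mol: this step lies inside that span. For a next step computed alike expect the barrier at ωB97M-V/def2-TZVP within 1.8 kcal/mol of its barrier at B3LYP-D3(BJ)/def2-SVP plus the class's median: in the class itself that held for eight of ten or more of the steps. Taken as it is, this step's barrier at B3LYP-D3(BJ)/def2-SVP misses the one at ωB97M-V/def2-TZVP by 5.5 kcal/mol; the sum with the median, 75.6 kcal/mol, is 0.9 kcal/mol off, within the allowance. This step belongs to the 130 steps counted.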